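A: Here is the step as drawn: `c1cccc(c1)/[CH:9]=[CH:8]/C(C(=O)NC1CC1)=O.[cH:6]1[cH:5][cH:2][cH:4]o1>>c1c([C@@H:9]2[C@@H:8](C(=O)C(=O)NC3CC3)[C@@H:6]3O[C@H:4]2[CH:2]=[CH:5]3)cccc1`.

B: What can you read off the drawings?

A: In the substrate, the alkene C8-C9 has the phenyl group on C9 and a ketone carbonyl on C8. That carbonyl carbon is bonded to an amide carbonyl, and the amide nitrogen bears a cyclopropyl group. In the furan, C4 and C6 are the ring carbons bonded to oxygen. In the product, C9-C4 and C8-C6 are new bonds, oxygen bridges C4 and C6, C2-C5 is a double bond, and C8-C9, C4-C2 and C5-C6 are single bonds.

B: How is the step classed?

A: Read left to right, the step is a Diels-Alder reaction.

B: What did the blind forecast make of it?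

A: The forecaster was shown the drawings, the changing bonds, the method and the questions, and no number. The forecaster reasoned that the furan would be a poor diene because the reaction would cost it its ring stabilisation. It reasoned that the ketoamide unit on C8 would pull electron density from the alkene. It expected C9 to be the electrophilic end.

B: What did that mean for the two new bonds?

A: The forecaster expected the furan carbons next to oxygen to attack C9 first. It concluded that C9-C4 should be shorter than C8-C6 in the transition structure. It thought the phenyl group on C9 might moderate that difference without reversing it.

B: And for the barrier?

A: The forecaster expected the pull on the alkene to bring the barrier down. It reasoned that losing the furan's stabilisation and the alkene's conjugation with the phenyl group would push the barrier up. It also expected the partners to bind well to each other in the gas phase, which would add to the height.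

B: Now the calculation. What stands behind its numbers?

A: Behind energies and structures stands the neural network potential OrbMol v2. The potential was built to copy ωB97M-V/def2-TZVPD. A small network taught on like steps at the potential's target DFT level corrected both geometries and energies. The measure is gas-phase electronic energy, from the two partners' complex.

B: How high is the step?

A: The computation shows an activation barrier of 24.2 kcal/mol. The blind forecast of 22.0 kcal/mol for the barrier was 2.2 kcal/mol too low. The barrier counts from a single arrangement and conformer of the partners, and a lower one is not ruled out.

B: And the energy of the whole reaction?

A: The step comes with a reaction energy of -2.8 kcal/mol between the two end minima.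

B: What do the bonds look like at the transition state?

A: Bond orders (Wiberg) and charges are from GFN2-xTB. The new bonds appear with C9-C4 with a bond order of 0.49 at the transition state and C8-C6 with a bond order of 0.23. The alkene of the substrate has C8-C9 with a bond order of 1.32. The furan ring has C4-C2 with a bond order of 1.25, C2-C5 with a bond order of 1.55 and C5-C6 with a bond order of 1.34.

B: Give me the distances, one new bond at a time.

A: The optimised structures have C9-C4 measuring 1.56 Å at the product end of the path and C9-C4 measuring 1.91 Å in the transition structure. The forecast of 2.02 Å for C9-C4 came out 0.11 Å too long.

B: And the other one?

A: The computed geometries give C8-C6 of length 1.57 Å at the product end of the path and C8-C6 measuring 2.35 Å at the transition state. The forecast of 2.50 Å for C8-C6 lay 0.15 Å too long. The carbonyl group on the alkene lies under the diene (endo), and the other approach is not told here.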